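Start from the drawing, `O=[C:6]1[O:2][C@@H:10]2[CH:11]=[CH:3][C@@:5]1(F)[CH:9]=[C:8]2c1ncco1>>O=[C:6]=[O:2].F[c:5]1[cH:3][cH:11][cH:10][c:8](-c2ncco2)[cH:9]1`: fluorine sits on C5, right beside the carbonyl carbon C6, and an oxazole ring, joined through the carbon between its nitrogen and oxygen, sits on C8, right beside C10. As drawn, from left to right, this step is a retro-Diels-Alder loss of carbon dioxide from the bicyclic adduct of a 2-pyrone and an alkyne.

The reactant `O=[C:6]1[O:2][C@@H:10]2[CH:11]=[CH:3][C@@:5]1(F)[CH:9]=[C:8]2c1ncco1` is a bridged lactone with C5 and C10 as its bridgeheads. Three two-atom bridges run between them: the lactone unit C6 and O2, the alkene C3-C11, and the alkene C9-C8. Each of the three rings you can trace through this cage has six atoms. C5 carries no hydrogen, and C10 carries one hydrogen along with the lactone oxygen O2.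

On the right-hand side stand two molecules. One is carbon dioxide, `O=[C:6]=[O:2]`, made up of C6, its carbonyl oxygen and O2. The other is `F[c:5]1[cH:3][cH:11][cH:10][c:8](-c2ncco2)[cH:9]1`, a benzene ring built from C5, C3, C11, C10, C8 and C9, with the fluorine and the oxazole ring meta to each other across C9.

Two bonds break: C5-C6 and C10-O2. No bond joins two atoms that were apart in the adduct. O2-C6, a single bond in the adduct, rises to a double bond. C5-C3, C5-C9, C11-C10 and C10-C8, all single bonds in the adduct, gain double-bond character in the new ring, and C3-C11 and C9-C8, drawn double in the adduct, become bonds of the benzene ring.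

The two levels differ in how the energy is computed, not in the structures: the geometries are those of B3LYP-D3(BJ)/def2-SVP; the energies are electronic, in the gas phase; by reaction energy is meant the difference between the separate, relaxed molecules of the two sides. At B3LYP-D3(BJ)/def2-SVP this step's reaction energy is -51.2 kcal/mol; at B3LYP-D3(BJ)/def2-TZVP it is -56.0 kcal/mol; the shift is -4.8 kcal/mol. In this class, with 367 steps counted, the median shift is -5.2 kcal/mol, with eight of ten between -6.1 kcal/mol and -4.8 kcal/mol; among those counted, this step lies at the upper end of that span. Given a further step of the class, the class's rule gives that step's reaction energy at B3LYP-D3(BJ)/def2-TZVP as the one at B3LYP-D3(BJ)/def2-SVP less 5.2 kcal/mol, with a margin of 0.9 kcal/mol (how far that span reaches from its median); the margin is on the shift between the two levels alone, not on how accurate either level is. Applied to this step, the rule turns -51.2 kcal/mol into -56.4 kcal/mol (less 5.2 kcal/mol); the calculation at B3LYP-D3(BJ)/def2-TZVP has -56.0 kcal/mol, 0.4 kcal/mol away, inside the margin. On the same geometries the more reliable ωB97M-V/def2-TZVP gives this step a reaction energy of -47.3 kcal/mol.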